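`[Rh+2:5]<-1<-2<-3<-4(<-[c]5(C)[c]4(C)[c-]1(C)[c]2(C)[c]53C)([O:6]C(=[O:2])C(C)(C)C)<-[n:1]1c(ccc2c1CC(C)(CC2=O)C)-c1[cH:4]cc(s1)Br`

On both sides of the step, N1 stays on Rh5, the ketone ring stays fused to the pyridine, and the bromine stays on the thiophene. Here is the step on our board: `[Rh+2:5]<-1<-2<-3<-4(<-[c]5(C)[c]4(C)[c-]1(C)[c]2(C)[c]53C)([O:6]C(=[O:2])C(C)(C)C)<-[n:1]1c(ccc2c1CC(C)(CC2=O)C)-c1[cH:4]cc(s1)Br>>[Rh+2:5]<-1<-2<-3<-45(<-[O:6]=C(C(C)(C)C)[OH:2])(<-[n:1]6c7CC(C)(CC(=O)c7ccc6-c6[c:4]5cc(Br)s6)C)<-[c]5(C)[c]1(C)[c]4(C)[c-]3(C)[c]52C`

Both geometries and energies rest on a neural network potential, OrbMol v2. An arrow in the drawing marks a ligand atom that lends electrons to the metal, and arrows from neighbouring carbons stand together for one side-on hold. At the start Rh5 holds pentamethylcyclopentadienyl and pivalate. We read O6 on Rh5, O2 bonded only to its carbon, and H4 on C4 of the thiophene. At the start C4 touches Rh5, although the drawing gives no bond. By the drawing, Rh5-C4 and H4-O2 form, and C4-H4 breaks. After the step we count a five-membered ring through Rh5, N1 and C4. The change drawn is a metalation of an aromatic carbon by rhodium, with the proton passed to a bound carboxylate. The whole holds one positive charge in all, and the counterion was left out. This is one step of the cycle, from a complex treated as formed.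

The forecaster saw the structures, the kind of step and a remark on the starting form, and no number. It took the metal for a cationic, electron-poor centre with O2 free as an internal base, and it reasoned that C4 already touching Rh5 left little reorganisation, so the barrier ought to be modest. The remaining cost, it thought, lay in tightening the side-on contact and swinging O2 toward H4 in a six-membered arrangement. It counted the strongly basic pivalate, the ketone keeping the metal electrophilic and the remote bromine acidifying H4 as help. Against these it set some strain in closing the five-membered metallacycle on the thiophene, and some crowding between the methyl-rich ring and the chelate. It judged the step mildly downhill, with a strong metal-carbon bond gained and neutral pivalic acid kept on the metal through its carbonyl oxygen. At the saddle point it pictured the metal-carbon bond almost formed and the proton roughly midway, still closer to carbon.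

OrbMol v2 was fitted to ωB97M-V/def2-TZVPD; a small network taught at that level on like steps corrected the electronic energies. Now we write the energies on the board. Gas-phase electronic energy is meant, counted from the first minimum. The calculation places a saddle point 10.4 kcal/mol above the start. The barrier belongs to one starting conformer. The guess of 9.0 kcal/mol for the barrier came out 1.4 kcal/mol too low. The barrier is counted from the form with one free carboxylate arm, not from the chelate. Zero-point energy is missing from the electronic energies, and a hydrogen moves in this step. The step ends 5.1 kcal/mol below its start, which leaves 15.5 kcal/mol for the reverse step. For the end minus the start the guess was -3.0 kcal/mol, 2.1 kcal/mol too high.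

Now we follow the atoms. Rh5-C4 is 2.57 Å before the step, 2.22 Å in the transition structure and 2.03 Å after the step. The guess of 2.19 Å for Rh5-C4 in the transition state turned out 0.03 Å too short. C4-H4 moves from 1.08 Å before the step to 1.32 Å at the saddle point. The guess for C4-H4 in the transition state, 1.33 Å, was 0.01 Å too long. H4-O2 passes from 1.31 Å in the transition structure to 0.98 Å after the step. At the saddle point the angle C4-H4-O2 comes to 169°. Around the metal, we finish with three readings. Rh5-O6 stands at 2.10 Å in the transition state, against 2.06 Å before the step and 2.17 Å after the step. The angle O6-Rh5-C4 measures 99° in the transition state. The angle N1-Rh5-C4 is 78° at the transition state and 79° after the step.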